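A: The forecaster had the structures and the bonds that change in front of it, and it saw no number of the calculation. The reaction as drawn is `C[C:2](C)([CH3:3])[O:6][C:5](N(C[C@H](CO)O)c1[nH]cnc2-c1c(c(n2)-c1ccccc1)-c1ccccc1)=[O:9]>>C[C:2](C)=[CH2:3].[OH:9][C:5](N(C[C@H](CO)O)c1c2-c(nc[nH]1)nc(c2-c1ccccc1)-c1ccccc1)=[O:6]`. In kind, the step is a loss of isobutene from a tert-butyl carbamate.

B: What can anyone read off the drawing?

A: C5 carries the nitrogen, the carbonyl oxygen O9 and the oxygen O6. O6 joins C5 to the tertiary carbon C2, and C3 is one of the three methyl carbons on C2, with H3 on it. O9-H3 forms, while C2-O6 and C3-H3 break. In the products C2-C3 is a double bond, C5-O9 is a single bond and O6-C5 is a double bond.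

B: And what did the forecaster make of that?

A: It reasoned that no base or acid would assist the step. It expected that in the gas phase nothing would stabilise a separation of charge.

B: Any help from the tertiary centre?

A: The forecaster argued that C2 should carry positive charge well. It pictured a transition state like an ion pair. The forecaster reasoned that the fused ring on the nitrogen would help a little. It expected the diol side chain to cost a little, and the two should roughly cancel. The forecaster concluded with a single figure for the barrier.

B: And the hydrogen?

A: The forecaster reasoned that the cation-like fragment would be a strong acid and O9 a strongly basic site. It expected the transfer to be advanced yet incomplete at the saddle point. It expected C3-H3 to be stretched, with O9-H3 the longer of the two.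

B: What does the calculation say?

A: For what comes next, gas-phase electronic energy is meant, measured from the minimum on the reactant side. Energies and geometries rest on a neural network potential named OrbMol v2. The potential was trained to match ωB97M-V with def2-TZVPD. A small network taught on like steps at the potential's target DFT level adjusted the electronic energies and left the geometries unchanged. The overall step has a reaction energy that comes to 14.9 kcal/mol, from the first minimum to the last, with the products still together as one complex.

B: How high is the climb?

A: The calculation yields a 43.4 kcal/mol barrier. The blind forecast of 39.0 kcal/mol for the barrier was 4.4 kcal/mol too low. The barrier belongs to one initial conformer.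

B: Now the transition state, bond by bond.

A: GFN2-xTB yielded the bond orders, of Wiberg's kind. For the carbon-oxygen bond that breaks, the optimised structures have C2-O6 at 1.47 Å at the path's start and C2-O6 measuring 2.22 Å at the saddle. Beside that stands a C2-O6 bond order of 0.18. The alkene carbons and the carbonyl carbon show a C2-C3 bond order of 1.36, an O6-C5 bond order of 1.44 and a C5-O9 bond order of 1.35.

B: And H3, on the carbon side?

A: Its bond to C3 has a C3-H3 bond order of 0.54. The computed geometries have C3-H3 at 1.09 Å at the reactant end and C3-H3 measuring 1.25 Å in the transition structure. The forecast of 1.27 Å for C3-H3 was 0.02 Å too long.

B: And on the oxygen side?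

A: O9 carries an O9-H3 bond order of 0.27. Here the optimised structures have O9-H3 measuring 0.98 Å at the product end of the path and O9-H3 measuring 1.41 Å in the transition structure. The guess of 1.36 Å for O9-H3 came out 0.05 Å too short. Zero-point energy is left out of the electronic energies, and a hydrogen moves in this step. A hydrogen bond that is not drawn joins a hydroxyl hydrogen to O9 at the start.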